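`c1cc([C@H:9]2[CH:6]=[CH:3][CH2:7][N:1]=[N:2]2)co1>>c1cc(/[CH:9]=[CH:6]/[CH:3]=[CH2:7])co1.[N:2]#[N:1]`

`CC(C)(C)[C@@H:9]1[CH:6]=[CH:3][CH2:7][N:1]=[N:2]1>>CC(C)(C)/[CH:9]=[CH:6]/[CH:3]=[CH2:7].[N:1]#[N:2]`

Read from left to right, both reactions drawn here are of one class: each is a retro-Diels-Alder loss of dinitrogen from a 3,6-dihydropyridazine to a diene.

What stays the same in both reactions is the ring: each reactant is a six-membered ring with two neighbouring nitrogen atoms joined by a double bond and, opposite them, a carbon-carbon double bond. Going round from the nitrogen pair, N2 is bonded to C9, C9 to C6, C6 to C3 by the double bond, C3 to C7, C7 to N1, and N1 back to N2. C7 is a methylene carbon, and C9 carries one hydrogen and one further group. Two bonds break, C9-N2 and C7-N1. In the same step C9-C6 and C3-C7 each rise to a double bond, C6-C3 drops to a single bond, and N1-N2 rises to a triple bond. One group is changed, the one on C9. In the 3-furyl member it is a furan ring, joined through a ring carbon; in the tert-butyl member it is a carbon bearing three methyl groups. It stands directly on a reacting atom, the carbon whose bond to N2 is lost. The products of each reaction are dinitrogen and an open-chain diene running C9, C6, C3, C7, with the changed group on C9 and a methylene end at C7.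

Both levels are asked on one set of geometries, optimised at B3LYP-D3(BJ)/def2-SVP; the barriers are told in electronic energy, in the gas phase; for either member a barrier is the height above the reactant at its lowest located minimum; two barriers that lie 1.0 kcal/mol or less apart count as too close to call.

At B3LYP/def2-SVP, the 3-furyl member has a barrier of 4.5 kcal/mol and the tert-butyl member one of 8.7 kcal/mol, a gap of 4.2 kcal/mol with the 3-furyl member as the lower.

At B3LYP-D3(BJ)/def2-SVP the calculation gives 5.8 kcal/mol for the 3-furyl member and 9.0 kcal/mol for the tert-butyl member: the 3-furyl member has the lower one, by 3.2 kcal/mol.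

Set against B3LYP/def2-SVP, B3LYP-D3(BJ)/def2-SVP moves the 3-furyl member's barrier by +1.3 kcal/mol and the tert-butyl member's by +0.3 kcal/mol; with its sign, as the tert-butyl member's barrier less the 3-furyl member's, the gap reads +4.2 kcal/mol and then +3.2 kcal/mol: a move of 1.0 kcal/mol.

For the 315 pairs counted in this class, which 253 reactions make up, a barrier's move has a median size of 0.4 kcal/mol, a gap's move one of 0.3 kcal/mol, and eight of ten gaps move by no more than 0.8 kcal/mol; of the 159 pairs whose gap is called at B3LYP/def2-SVP, the order is kept at B3LYP-D3(BJ)/def2-SVP by 128, turned round by 1 and too close to call for 30; the count holds this pair too.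

For a further pair of this class, the gap at B3LYP-D3(BJ)/def2-SVP is estimated as the gap at B3LYP/def2-SVP, plus or minus 0.8 kcal/mol in eight cases of ten; a barrier by itself moves by 0.4 kcal/mol in the median, more than a gap (0.3 kcal/mol) but less than twice as far; what is counted is how the change of level carries through a pair, not the error of either level.

The gap of this pair moves by 1.0 kcal/mol, which lies beyond the 0.8 kcal/mol of eight in ten; and the order stands: the lower barrier is the 3-furyl member's at B3LYP/def2-SVP and at B3LYP-D3(BJ)/def2-SVP.

How often such an estimate holds was counted on some computed cases of the class; for further cases it may hold less often.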